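`c1cc([C:1]([CH:4]=[C:6]=[O:5])=[O:9])ccn1.C[C:8]#[CH:7]>>C[c:8]1[c:6](=[O:5])[cH:4][c:1](-c2ccncc2)[o:9][cH:7]1`

`c1cncc([C:1]([CH:4]=[C:6]=[O:5])=[O:9])c1.C[C:8]#[CH:7]>>C[c:8]1[c:6](=[O:5])[cH:4][c:1](-c2cccnc2)[o:9][cH:7]1`

The pair shown is made of two reactions of a single class: from left to right as drawn, a [4+2] cycloaddition of an alpha-oxoketene with an alkyne to a 4H-pyran-4-one each time.

The single change between the two reactions is the place of the ring nitrogen in the pyridyl group on C1: in the 4-pyridyl member, two ring carbons separate that nitrogen from the attachment carbon on either side of the ring, and in the 3-pyridyl member, one ring carbon separates them on the short way round. On the left-hand side of each member stand two molecules: the alpha-oxoketene, with the chain O9, C1, C4, C6, O5, and the alkyne, whose C7 carries hydrogen and whose C8 carries a methyl group. On the right-hand side stands one molecule, built on a six-membered ring of O9, C1, C4, C6, C8 and C7, with O5 as carbonyl oxygen on C6. In both members the right-hand side has two bonds that the left-hand side lacks: O9-C7 and C6-C8. No link between two atoms is gone. O9-C1 drops to a single bond, C4-C6 drops to a single bond, C7-C8 drops to a double bond, and C1-C4 rises to a double bond. The pyridyl group stands on C1, an atom whose bonds change. Its ring nitrogen lies further off: three bonds from C1 in the 3-pyridyl member, four in the 4-pyridyl member.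

The reaction energies compared are electronic ones, for the gas phase; reactants and products keep the structures optimised at B3LYP-D3(BJ)/def2-SVP, at whichever level their energy is computed; right-hand side less left-hand side, taken between the separate, relaxed molecules of the two sides: that is either member's reaction energy; two reaction energies within 1.0 kcal/mol of each other are too close to call; otherwise the more negative one is named as the lower.

The 4-pyridyl member has a reaction energy of -56.6 kcal/mol at M06-2X/def2-TZVP, the 3-pyridyl member one of -55.5 kcal/mol: a difference of 1.1 kcal/mol, and the 4-pyridyl member lies lower.

At ωB97M-V/def2-TZVP the reaction energy of the 4-pyridyl member is -56.1 kcal/mol and that of the 3-pyridyl member -55.0 kcal/mol; the difference comes to 1.1 kcal/mol, and the lower value belongs to the 4-pyridyl member.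

The difference, the 3-pyridyl member's reaction energy less the 4-pyridyl member's, is itself a reaction energy: that of a formal exchange, the 3-pyridyl member's reaction run forwards and the 4-pyridyl member's run backwards.

As the level changes, the 4-pyridyl member's reaction energy shifts by +0.5 kcal/mol, the 3-pyridyl member's by +0.5 kcal/mol: the difference stays at +1.1 kcal/mol, the same to the tenth.

For this class the count runs over 333 pairs, which draw on 229 reactions: a pair's difference changes by a median of 0.3 kcal/mol, against 0.5 kcal/mol for a reaction energy alone, both as sizes; in eight pairs out of ten the change is 0.6 kcal/mol or less; of 214 pairs with a lower member at M06-2X/def2-TZVP, that member is still the lower at ωB97M-V/def2-TZVP in 202, the other one in none, and the call is too close in 12; this pair is part of that count.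

If a further pair from the class is to be judged, the difference at ωB97M-V/def2-TZVP can be put equal to the one at M06-2X/def2-TZVP, a rule that is off by 0.6 kcal/mol or less eight times out of ten; of the 214 ranked pairs the ranking survives in 202; one reaction energy alone shifts by 0.5 kcal/mol in the median, more than the 0.3 kcal/mol of a difference but short of double; whether either level is right in itself, these counts do not say.

The rule holds exactly here: the difference is the same to the tenth at both settings; at M06-2X/def2-TZVP as at ωB97M-V/def2-TZVP, the lower reaction energy belongs to the 4-pyridyl member.

How often such an estimate holds was counted on some computed cases of the class; for further cases it may hold less often.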